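`C[C:2](CC#N)=[CH2:3].C[C:7](=[O:1])[O:9][OH:4]>>C[C@@:2]1(CC#N)[CH2:3][O:4]1.C[C:7]([OH:1])=[O:9]`

`C[C:2](CC#N)=[CH2:3].Clc1ccc([C:7](=[O:1])[O:9][OH:4])cc1>>C[C@@:2]1(CC#N)[CH2:3][O:4]1.Clc1ccc([C:7]([OH:1])=[O:9])cc1`

Read from left to right, both reactions drawn here are of one class: each is an epoxidation of an alkene by a peracid (the Prilezhaev reaction).

One change between the two drawings: the group on C7 is a methyl in the methyl member and a 4-chlorophenyl in the 4-chlorophenyl member. The alkene is the same molecule in both: C2 carries a methyl and a cyanomethyl group, and C3 is a terminal methylene. The other partner is a peracid: peracetic acid in the methyl member, and in the 4-chlorophenyl member the peracid with a benzene ring on C7, chlorine sitting opposite the ring's link to C7. In both, C7 is a carbonyl carbon, double-bonded to O1 and single-bonded to O9; O9 is bonded to O4, and O4 carries H4.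

Bond changes, same for both members: C3-O4 and C2-O4 form, H4-O1 forms, O4-H4 breaks and O4-O9 breaks. C3-C2 drops to a single bond, C7-O1 drops to a single bond, and O9-C7 rises to a double bond. Where the changed group sits: directly on C7, an atom that keeps its three neighbours from reactant to product, and one atom away from O1 and O9, which each gain or lose a bond.

Products: the alkene becomes an epoxide, a three-membered ring of two carbons and one oxygen, with the methyl and cyanomethyl groups on one ring carbon. The peracid becomes a carboxylic acid: acetic acid in the methyl member, the acid bearing the 4-chlorophenyl group in the 4-chlorophenyl member.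

The numbers compared are electronic energies in the gas phase; at 1.0 kcal/mol or less a gap counts as too close to call; the two barriers have one kind of zero: the separated molecules; the geometries come from B3LYP-D3(BJ)/def2-SVP for both levels.

At B3LYP-D3(BJ)/def2-SVP one finds a barrier of 12.6 kcal/mol for the methyl member and of 11.4 kcal/mol for the 4-chlorophenyl member: the 4-chlorophenyl member has the lower one, by 1.2 kcal/mol.

The methyl member's barrier stands at 14.3 kcal/mol and the 4-chlorophenyl member's at 13.2 kcal/mol at B3LYP-D3(BJ)/def2-TZVP: the 4-chlorophenyl member has the lower one, by 1.1 kcal/mol.

From B3LYP-D3(BJ)/def2-SVP to B3LYP-D3(BJ)/def2-TZVP the methyl member's barrier moves by +1.7 kcal/mol and the 4-chlorophenyl member's by +1.8 kcal/mol; the 4-chlorophenyl member's barrier less the methyl member's makes a gap of -1.2 kcal/mol before the change and of -1.1 kcal/mol after, a move of 0.1 kcal/mol.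

Taking the counted pairs of the class together, 551 pairs of 404 reactions, a gap moves by 0.5 kcal/mol in the median where a barrier moves by 1.8 kcal/mol (sizes alone), and by 1.0 kcal/mol or less in eight pairs of ten; of the 390 pairs whose gap is called at B3LYP-D3(BJ)/def2-SVP, the order is kept at B3LYP-D3(BJ)/def2-TZVP by 355, turned round by none and too close to call for 35; this pair is among those counted.

Turning to a further pair of the class, the gap at B3LYP-D3(BJ)/def2-TZVP is estimated as the gap at B3LYP-D3(BJ)/def2-SVP, plus or minus 1.0 kcal/mol in eight cases of ten; a single barrier is another matter: its median move, 1.8 kcal/mol, is at least twice the gap's, 0.5 kcal/mol; what is counted is how the change of level carries through a pair, not the error of either level.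

This pair's own move of the gap, 0.1 kcal/mol, lies within the 1.0 kcal/mol of eight in ten; the pair's order holds: the 4-chlorophenyl member has the lower barrier at B3LYP-D3(BJ)/def2-SVP and at B3LYP-D3(BJ)/def2-TZVP.

How often such an estimate holds was counted on some computed cases of the class; for further cases it may hold less often.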